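Let us start with the bonds. In `[H]/N=[C:7]1\[N:4]2/[C:5](=C(\C)N)[CH:6]12` two bonds have to go: C6-C7 breaks, and N4-C5 breaks. C6, C7 and N4 make one small ring in the drawing, and N4, C5 and C6 make the other; the two rings share the link between N4 and C6, which stays. Once the two bonds are cut, what is left is an open chain, `CC(N)=[C:5]=[CH:6][N:4]=[C:7]=N`. In that drawing C6-C5 rises to a double bond, and N4-C7 rises to a double bond as well. The imine nitrogen on C7 and the carbon that bears the methyl and amino groups keep their double bonds, so each end of the chain carries two double bonds on one carbon.

At the saddle point the reacting atoms C5, C6, C7 and N4 form a ring of four atoms. The whole step is `[H]/N=[C:7]1\[N:4]2/[C:5](=C(\C)N)[CH:6]12>>CC(N)=[C:5]=[CH:6][N:4]=[C:7]=N`.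

Now we want energies, and we fix our convention before we write any: barriers are counted from the minimum at the reactant end of the path; unless something else is named they are given in electronic energy, in the gas phase, at B3LYP-D3(BJ)/def2-SVP. The saddle point and the minima on both sides were optimised at that level, and every other level we write on the board is a single point on those geometries.

How high is the climb out of the bicycle, and how much does the number move when we change the level? For the barriers, the calculation gives the following: on the geometries optimised at B3LYP-D3(BJ)/def2-SVP, the saddle point's and those of the minima on both sides, the barrier in electronic energy above the minimum at the reactant end of the path in the gas phase comes to 27.7 kcal/mol at B3LYP-D3(BJ)/def2-SVP, 28.0 kcal/mol at B3LYP/def2-SVP, 30.5 kcal/mol at M06-2X/def2-TZVP and 28.9 kcal/mol at ωB97M-V/def2-TZVP.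

What does each level say about the energy between the two ends? At the geometry's own level the calculation gives a reaction energy in electronic energy between the minima at the two ends of the path at B3LYP-D3(BJ)/def2-SVP in the gas phase that comes to -39.1 kcal/mol. With the dispersion term left off we find a reaction energy in electronic energy between the minima at the two ends of the path at B3LYP/def2-SVP//B3LYP-D3(BJ)/def2-SVP in the gas phase that comes to -39.5 kcal/mol. Next comes a reaction energy in electronic energy between the minima at the two ends of the path at M06-2X/def2-TZVP//B3LYP-D3(BJ)/def2-SVP in the gas phase that comes to -32.7 kcal/mol. The fourth level gives a reaction energy in electronic energy between the minima at the two ends of the path at ωB97M-V/def2-TZVP//B3LYP-D3(BJ)/def2-SVP in the gas phase that comes to -32.9 kcal/mol.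

Now the shifts of the barrier, in the same order of levels. In electronic energy in the gas phase, the change from B3LYP-D3(BJ)/def2-SVP to B3LYP/def2-SVP//B3LYP-D3(BJ)/def2-SVP moves the barrier, counted from the minimum at the reactant end of the path, by 0.3 kcal/mol, which counts as about the same. In electronic energy in the gas phase, the change from B3LYP-D3(BJ)/def2-SVP to M06-2X/def2-TZVP//B3LYP-D3(BJ)/def2-SVP raises the barrier, counted from the minimum at the reactant end of the path, by 2.8 kcal/mol. In electronic energy in the gas phase, the change from B3LYP-D3(BJ)/def2-SVP to ωB97M-V/def2-TZVP//B3LYP-D3(BJ)/def2-SVP raises the barrier, counted from the minimum at the reactant end of the path, by 1.2 kcal/mol.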